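Exam question: how high is the barrier of `FC(F)[CH2:8][OH:9].FC(F)(F)[C:7](C1CCCC1)=[O:4]>>FC(F)[CH:8]=[O:9].FC(F)(F)[C@@H:7](C1CCCC1)[OH:4]`, and what does its transition state look like?

The forecaster could see the structures and the bonds that change; it could see no number of the calculation. As drawn, from left to right, this step is an uncatalysed transfer of two hydrogens from an alcohol to a carbonyl group. Partner A is `[OH:9][CH2:8]C(F)F`, which bears C8, H9, H8 and O9, and partner B is `[O:4]=[C:7](C1CCCC1)C(F)(F)F`, which bears O4 and C7. In partner A, C8 carries the difluoromethyl group and H8, and O9 is singly bonded to C8 and carries H9. In partner B, O4 is doubly bonded to C7, and C7 also carries the trifluoromethyl group and a five-membered ring. Two bonds form and two break: H8 leaves C8 for C7, and H9 leaves O9 for O4. Meanwhile C8-O9 gains double-bond character and C7-O4 drops to a single bond.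

The forecaster reasoned that the trifluoromethyl group would make C7 eager to accept H8. It reasoned that O4 would be basic enough to take H9. These two features should lower the barrier. The forecaster thought that the difluoromethyl group beside C8 would make H8 harder to release, and that this should raise the barrier. The forecaster judged that the good acceptor would partly offset the poor donor. It reasoned that with no metal or acid present the whole cost would fall on the organic framework. The forecaster reasoned that fluorines beside both carbonyl groups would leave the two sides roughly balanced, and that this balance should put the transition state near the middle of the path. The forecaster expected a moderate stretch of O9-H9, since the motion of H9 between two oxygens should be easy. It expected a greater stretch of H8-C8, with H8 shared between C8 and C7.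

Now to the calculation. The setting, unless another is named: electronic energy, B3LYP-D3(BJ)/def2-TZVP//B3LYP-D3(BJ)/def2-SVP, the gas phase, with a barrier measured from the separated molecules. The step itself comes with a 5.0 kcal/mol reaction energy between the separate, relaxed molecules of the two sides, in electronic energy at B3LYP-D3(BJ)/def2-TZVP//B3LYP-D3(BJ)/def2-SVP in the gas phase. At this level, and between the separate molecules, the step is more uphill than the rough balance that the forecaster expected. The calculation locates a transition state with a single imaginary frequency of 1453i cm-1, and the path has a single stage.

The height of that transition state is the main question. At the level of the geometry, the step has a barrier that comes to 20.2 kcal/mol above the separated molecules, in electronic energy at B3LYP-D3(BJ)/def2-SVP in the gas phase. The 52.0 kcal/mol of electronic energy to distort partner A, the 15.8 kcal/mol of electronic energy to distort partner B and the electronic interaction energy of -47.6 kcal/mol between them add up to the barrier of 20.2 kcal/mol in electronic energy above the separated molecules at B3LYP-D3(BJ)/def2-SVP in the gas phase. The electronic distortion energy of partner B at B3LYP-D3(BJ)/def2-SVP in the gas phase, 15.8 kcal/mol, is smaller than that of partner A, 52.0 kcal/mol. In the setting named above, the step has a barrier that comes to 27.7 kcal/mol above the separated molecules, in electronic energy at B3LYP-D3(BJ)/def2-TZVP//B3LYP-D3(BJ)/def2-SVP in the gas phase. The blind forecast of 32.0 kcal/mol for the barrier in electronic energy above the separated molecules at B3LYP-D3(BJ)/def2-TZVP//B3LYP-D3(BJ)/def2-SVP in the gas phase proved 4.3 kcal/mol too high.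

The geometry comes next, starting with the bonds that break. The H8-C8 bond starts from an H8-C8 distance of 1.11 Å at the reactant end of the path and stands at an H8-C8 distance of 1.33 Å at the transition state. The forecast of 1.38 Å for H8-C8 proved 0.05 Å too long, which counts as a hit. The O9-H9 bond starts from an O9-H9 distance of 0.97 Å at the reactant end of the path and stands at an O9-H9 distance of 1.21 Å at the transition state. The forecast of 1.18 Å for O9-H9 proved 0.03 Å too short, which counts as a hit. On the receiving side, the optimised structure has an H8-C7 distance of 1.35 Å and an H9-O4 distance of 1.18 Å. The path ends with an H8-C7 distance of 1.11 Å at the product end of the path and an H9-O4 distance of 0.97 Å.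

Lengths are one measure of the bonds, and bond orders are another. By bond order is meant the Wiberg bond order in the IAO basis, by charge the IAO charge, at B3LYP-D3(BJ)/def2-SVP. The two bonds that break stand at H8-C8 with a bond order of 0.47 at the transition state and O9-H9 with a bond order of 0.42. The bond order of H8-C7 at the transition state, 0.44, and that of H9-O4, 0.45, are about the same. The two carbon-oxygen bonds stand at C8-O9 with a bond order of 1.33 at the transition state and C7-O4 with a bond order of 1.30.

The electrons are the next topic. For the frontier orbitals of the two partners, the gap from the HOMO of partner B to the LUMO of partner A at B3LYP-D3(BJ)/def2-SVP, 8.6 eV, is larger than the gap from the HOMO of partner A to the LUMO of partner B at B3LYP-D3(BJ)/def2-SVP, 6.4 eV. Between the partners, partner A has given up 0.20 e of charge at the transition state, and partner B has taken up 0.20 e of charge at the transition state. At C8 the path runs from a charge of -0.05 e on C8 at the reactant end of the path to a charge of 0.11 e on C8 at the transition state. At C7 it runs from a charge of 0.34 e on C7 at the reactant end of the path to a charge of 0.22 e on C7 at the transition state.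

The motion across the saddle point spreads over all four bonds. O9-H9 makes up 32% of the stretching of the four forming and breaking bonds in the imaginary mode, and H9-O4 makes up 30% of the stretching of the four forming and breaking bonds in the imaginary mode. H8-C8 makes up 18% of the stretching of the four forming and breaking bonds in the imaginary mode, and H8-C7 makes up 19% of the stretching of the four forming and breaking bonds in the imaginary mode.

How far have the four bonds come at the top of the path? H8-C8 has covered 50% of the way to its product bond order at the transition state, and O9-H9 has covered 53% of the way to its product bond order. H8-C7 has covered 48% of the way to its product bond order, and H9-O4 has covered 54% of the way to its product bond order. The four forming and breaking bonds have made 51% of their change in bond order on average, with a synchronicity of 0.97 at the transition state. The blind forecast that the transition state would be central holds: the transition state is central.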